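On seeing `C[Si](C)(C)[C:9]1=[CH:8][N:4](C)[C:5](=[O:6])[C:3]1=O>>C[Si](C)(C)[C:9](/[CH:8]=[N:4]/C)=[C:3]=O.[C-:5]#[O+:6]`, the forecaster thought of a five-membered ring that carries two adjacent carbonyl groups and has to give one of them up.

As drawn, from left to right, this step is a loss of carbon monoxide from a pyrrole-2,3-dione to an imidoylketene.

What does the drawing itself settle? The ring is made of N4, C5, C3, C9 and C8. C5 is the carbonyl carbon between N4 and C3, and it leaves with its oxygen O6 as carbon monoxide. Two bonds break, N4-C5 and C5-C3, and no bond forms between atoms that were apart. What stays behind is an open chain. In that chain N4-C8 rises to a double bond, C9-C8 drops to a single bond, and C3-C9 rises to a double bond, while in the carbon monoxide C5-O6 rises to a triple bond. C3 ends as the central carbon of a ketene, and C8 and N4 end as an imine. The trimethylsilyl group stays on C9, the methyl group stays on N4, and C8 keeps its hydrogen.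

How would the two breaking bonds differ? The forecaster reasoned that C5-C3 would be long and weak, a bond between two carbonyl carbons with the neighbouring pi systems already partly set up for the ketene. To the forecaster N4-C5 was an amide bond strengthened by donation from the nitrogen lone pair. That lone pair would have to be redirected into the new imine double bond before N4-C5 could let go. So the forecaster expected C5-C3 to be strongly stretched at the transition state and N4-C5 to be only moderately stretched.

What would the step cost? Two things should pull on the barrier in opposite directions. The trimethylsilyl group on C9 should help the developing ketene and should ease the ring opening somewhat. The forecaster mistook carbon monoxide, which is a stable molecule and a good leaving group, for a poor leaving fragment, and argued that the lost amide donation and the broken sigma bond to that fragment would still demand energy. From these costs the forecaster inferred a figure for the barrier. The forecaster judged the transition state to be central, with its geometry governed by the long C5-C3 separation.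

What do the optimised structures give for the two bonds? The computed path begins with N4-C5 measuring 1.39 Å at the reactant end of the path and comes to N4-C5 measuring 2.05 Å at the transition state. The forecast of 1.72 Å for N4-C5 is 0.33 Å shorter than the calculated value.

The same path has C5-C3 measuring 1.57 Å at the reactant end of the path and then C5-C3 measuring 2.19 Å at the transition state. As to the carbon-carbon bond, the forecast of 2.15 Å for C5-C3 is 0.04 Å shorter than the calculated value and counts as a hit.

How high does the saddle point stand over the ring? The level is ωB97M-V/def2-TZVP//B3LYP-D3(BJ)/def2-SVP in the gas phase, the energies are given in electronic energy and a barrier is counted from the minimum at the reactant end of the path, unless something else is named. With the saddle point and the minima on both sides kept as optimised at B3LYP-D3(BJ)/def2-SVP, the barrier in electronic energy above the minimum at the reactant end of the path in the gas phase comes to 42.6 kcal/mol at B3LYP-D3(BJ)/def2-SVP, 42.6 kcal/mol at M06-2X/6-31G(d), 40.8 kcal/mol at M06-2X/def2-TZVP, 44.3 kcal/mol at ωB97X-D/def2-TZVP and 41.6 kcal/mol at ωB97M-V/def2-TZVP. The blind forecast of 36.0 kcal/mol for the barrier in electronic energy above the minimum at the reactant end of the path at ωB97M-V/def2-TZVP//B3LYP-D3(BJ)/def2-SVP in the gas phase lies 5.6 kcal/mol under the calculated value.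

The step as drawn carries a reaction energy of 23.1 kcal/mol in electronic energy between the minima at the two ends of the path at ωB97M-V/def2-TZVP//B3LYP-D3(BJ)/def2-SVP in the gas phase.

How is the saddle point built? By bond order is meant the Wiberg bond order in the IAO basis, by charge the IAO charge, at B3LYP-D3(BJ)/def2-SVP. The path runs in one stage. In the opening ring the computed structure has a bond order of 0.35 for N4-C5 at the transition state beside a bond order of 0.29 for C5-C3. The chain has a bond order of 1.71 for N4-C8, a bond order of 1.49 for C3-C9 and a bond order of 1.18 for C9-C8. The leaving fragment has a bond order of 2.31 for C5-O6.

How far have the breaking bonds come at this point? N4-C5 has made 71% of its change in bond order, and C5-C3 has made 66% of its change in bond order. On average the two breaking bonds stand at 68% of their change in bond order. The blind forecast that the transition state would be central does not hold: the transition state is late.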